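Bonds first, in this step: `[RhH2+:6]<-1<-2(<-[P:5](C)(CCC[P:1]2(C)C)C)(<-[CH2:2]=[CH:3]1C[C@@H](O)C[C@@H]1[C@@]2(C)CCCC(C)(C)[C@@H]2CC=C1C)<-[OH]C>>[RhH+:6]<-1(<-[P:1](C)(C)CCC[P:5]1(C)C)([C@H:3]([CH3:2])C[C@@H](O)C[C@@H]1[C@@]2(C)CCCC(C)(C)[C@@H]2CC=C1C)<-[OH]C`. C2-H6 forms while Rh6-H6 and Rh6-C2 turn into an agostic contact. The drawing shows an insertion of an alkene into one rhodium-hydrogen bond of a cationic dihydride. An arrow marks a ligand atom that lends electrons to the metal, and neighbouring carbons with arrows are held side-on as one unit. OrbMol v2 (a neural network potential) produced coordinates and energies. In the starting complex Rh6 carries bis(dimethylphosphino)propane and methanol. The chain between P1 and P5 closes a six-membered ring with Rh6, and each phosphorus also bears a pair of methyl groups. A further hydride sits on Rh6 beside H6, and the alkene is held side-on through C2 and C3, with C2 the terminal carbon and C3 the one carrying the chain with its hydroxyl group and fused rings. The system bears one positive charge, and the counterion was left out.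

The forecast was made blind: it had the drawing, the kind of step and a note on the starting form, and no number. The forecaster took the metal as an electron-poor cationic centre that held the alkene well, while H6 stayed hydridic and sat more loosely if it lay opposite a phosphorus or the other hydride. Insertion looked easy to it, as the four-centre arrangement was already set up and the motion came down to a short shift of H6 toward C2 while the alkene slipped and C3 stayed on the metal. It judged the secondary alkyl formed at C3 less favourable than a primary one, with some crowding from the chain beside C3, but the methyl groups on phosphorus offered little resistance and the steroid-like portion lay far from the metal. Methanol, it reasoned, stayed on and eased the vacant site while adding little directly, which pointed to a modest barrier a little above that of an unhindered terminal insertion. It placed the saddle point early to middling, taking the step as exothermic or near neutral, and it let Rh6-H6 stretch only slightly, the hydrogen keeping a strong agostic-like contact with the metal.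

OrbMol v2 approximates ωB97M-V/def2-TZVPD; a small network taught at this level on similar steps corrected its electronic energies. Electronic energies include no zero-point energy, while a hydrogen moves in this step. Values are gas-phase electronic energy, measured from the starting minimum. The step passes over a 4.7 kcal/mol barrier. One starting conformer lies behind the barrier. For the barrier the guess came to 7.0 kcal/mol, 2.3 kcal/mol too high. The end minus the start comes to 0.2 kcal/mol, and the two count as level.

The geometries follow the hydrogen along its path. The alkene starts lined up with the bond from Rh6 to H6, so no turn is in the barrier. Rh6-H6 runs from 1.58 Å through 1.63 Å at the top to 1.86 Å. The forecast of 1.65 Å for Rh6-H6 in the transition state turned out 0.02 Å too long. At the outset the angle Rh6-H6-C2 is 71°, at the top about 90°, at the finish 97°. Rh6-C2 runs from 2.29 Å at the outset to 2.26 Å at the top and to 2.33 Å at the finish. Rh6-C3 runs from 2.15 Å at the top to 2.06 Å at the finish. C3-C2 goes from 1.37 Å through 1.42 Å at the top to 1.49 Å. C2-H6 is 1.19 Å at the finish. The saddle-point length of C2-H6 is left out, as the method fixes it less well. The drawn end has C3 bonded to Rh6 and C2 carrying H6 within a methyl group. The drawing leaves it out, but at the end H6 and C2 are still held by Rh6, an agostic contact. The chelate answers at both of its ends. Rh6-P5 comes to 2.33 Å at the top, against 2.39 Å at the outset and 2.24 Å at the finish. Rh6-P1 moves from 2.26 Å through 2.31 Å at the top to 2.36 Å. Forms with the ligands rearranged were not computed. This is one step of the cycle, from a complex taken as formed.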